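The question is how high the barrier of the step `Cl[C:4]#[CH:1].C[BH:7]C>>C[B:7](C)[C:4](Cl)=[CH2:1]` lies and what its transition state looks like.

The forecaster thought of the empty orbital on boron at first sight and reasoned that it should offer an early attractive interaction with the pi bond. It mistakenly reasoned that the boron-hydrogen bond should be weak, though in a free borane that bond is about as strong as an alkane carbon-hydrogen bond. On the forecaster's view, a low electronic barrier should come from these two features. The forecaster argued that the two methyl groups should donate some electron density into the empty boron orbital, and that this should dampen its electrophilicity and raise the barrier somewhat. The forecaster reasoned that the entropic cost of bringing two molecules together would dominate the barrier in free energy. The forecaster concluded with one figure for that barrier. The transition state should be early. The boron-hydrogen bond should be stretched only modestly from its normal length. The bond from C1 to the incoming hydrogen should still be long, and it should be far from formed.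

Read from the drawing, C4 carries the chlorine and C1 carries the terminal hydrogen. B7 carries two methyl groups and H7. The step drawn here, read from left to right, is a hydroboration of an alkyne by a free monomeric borane, boron and hydrogen adding to one side over four centres. Partner A is `[CH:1]#[C:4]Cl`, which bears C1 and C4, and partner B is `C[BH:7]C`, which bears B7 and H7. The drawing asks for three changes: C4-B7 forms, C1-H7 forms and B7-H7 breaks.

What sort of saddle point joins the two ends? The structure located between them has a single imaginary frequency of 250i cm-1. Along the path the bonds change in one stage. The motion in that mode divides among the three bonds. C4-B7 makes up 47% of the stretching of the three forming and breaking bonds in the imaginary mode, C1-H7 makes up 52% of the stretching of the three forming and breaking bonds in the imaginary mode and B7-H7 makes up 0% of the stretching of the three forming and breaking bonds in the imaginary mode.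

How far has H7 moved from boron? The migrating hydrogen starts from a B7-H7 distance of 1.22 Å at the reactant end of the path, and the optimised saddle point has a B7-H7 distance of 1.24 Å at the transition state. The forecast of 1.32 Å for B7-H7 is 0.08 Å longer than the calculated value and counts as a hit. At the receiving carbon, the path ends with a C1-H7 distance of 1.09 Å at the product end of the path, and the saddle point has a C1-H7 distance of 1.99 Å at the transition state. The forecast of 1.65 Å for C1-H7 is 0.34 Å shorter than the calculated value. Boron and C4 stand at a C4-B7 distance of 1.87 Å in the same structure, beside a C4-B7 distance of 1.57 Å at the product end of the path.

Bond orders come next. The charges are IAO charges and the bond orders are of Wiberg's kind, in the IAO basis, at B3LYP-D3(BJ)/def2-SVP. The saddle point has a bond order of 0.45 for C4-B7 at the transition state, with a bond order of 0.08 for C1-H7 and a bond order of 0.81 for B7-H7. The carbon-carbon bond responds as well, with a bond order of 2.32 for C4-C1. C4-B7 has covered 42% of the way to its product bond order, C1-H7 has covered 8% of the way to its product bond order and B7-H7 has covered 16% of the way to its product bond order. The three forming and breaking bonds have made 22% of their change in bond order on average. For the position of the saddle point along the path, the blind forecast that the transition state would be early holds: the saddle point is early. Comparing the bonds, at the transition state, C1-H7 is less advanced than C4-B7, and at the transition state, B7-H7 is less advanced than C4-B7.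

Charge moves between the two molecules as well. Partner A has given up 0.22 e of charge at the transition state, and partner B has taken up 0.22 e of charge at the transition state. At boron the calculation sets 0.21 e on B7 at the reactant end of the path beside 0.04 e on B7 at the transition state. At C1 the counterpart is -0.22 e on C1 at the reactant end of the path beside -0.10 e on C1 at the transition state. Among the frontier orbitals, partner A has the HOMO of partner A at -7.5 eV at B3LYP-D3(BJ)/def2-SVP and the LUMO of partner A at 0.9 eV at B3LYP-D3(BJ)/def2-SVP. Partner B has the HOMO of partner B at -8.4 eV at B3LYP-D3(BJ)/def2-SVP and the LUMO of partner B at -0.8 eV at B3LYP-D3(BJ)/def2-SVP. The gap from the HOMO of partner A to the LUMO of partner B at B3LYP-D3(BJ)/def2-SVP, 6.8 eV, is smaller than the gap from the HOMO of partner B to the LUMO of partner A at B3LYP-D3(BJ)/def2-SVP, 9.3 eV.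

What remains is the energy of the step. Unless something else is named, an energy here is a free energy (harmonic, 1 atm) at ωB97M-V/def2-TZVP on geometries from B3LYP-D3(BJ)/def2-SVP in the gas phase, and a barrier is counted from the separated molecules. Getting both molecules into the saddle-point geometry has a price: the electronic distortion energy of partner B at B3LYP-D3(BJ)/def2-SVP in the gas phase, 15.0 kcal/mol, is larger than that of partner A, 5.1 kcal/mol. Against that price stands an electronic interaction energy of -17.6 kcal/mol between the two distorted partners at the transition state at B3LYP-D3(BJ)/def2-SVP in the gas phase. The step has a barrier in electronic energy above the separated molecules at B3LYP-D3(BJ)/def2-SVP in the gas phase that comes to 2.4 kcal/mol. Past the saddle point comes a -47.1 kcal/mol reaction energy in free energy (harmonic, 1 atm) between the separate, relaxed molecules of the two sides at ωB97M-V/def2-TZVP//B3LYP-D3(BJ)/def2-SVP in the gas phase. For the climb itself, with the saddle point and the minima on both sides kept as optimised at B3LYP-D3(BJ)/def2-SVP, the barrier in free energy (harmonic, 1 atm) above the separated molecules in the gas phase comes to 15.0 kcal/mol at B3LYP-D3(BJ)/def2-SVP, 21.0 kcal/mol at B3LYP/6-31G(d), 16.2 kcal/mol at M06-2X/6-311+G(d,p), 10.1 kcal/mol at PBE0-D3(BJ)/def2-SVP and 16.5 kcal/mol at ωB97M-V/def2-TZVP. The blind forecast of 14.0 kcal/mol for the barrier in free energy (harmonic, 1 atm) above the separated molecules at ωB97M-V/def2-TZVP//B3LYP-D3(BJ)/def2-SVP in the gas phase lies 2.5 kcal/mol under the calculated value.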